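Which way round does this methyl diazo ester add to the oxazole alkyne, and how high is the barrier each way?

Let us begin with the two partners as drawn, `COC(=O)[C:5](C)=[N+:3]=[N-:6]` and `C[C:7]#[C:1]c1ncco1`. Take the labels slowly, because they carry the whole argument. C5 is the diazo carbon, and it bears a methyl group and the ester group. N3 is the central nitrogen, with the formal positive charge, and N6 is the terminal nitrogen, with the formal negative charge. In the alkyne, C7 bears a methyl group. C1 bears the oxazole ring, attached through the ring carbon that stands between the ring's nitrogen and oxygen.

C5 and N6 must each take one alkyne carbon, so a ring of five atoms closes through C5, N3, N6, C1 and C7. Two bonds form on each path, and the alkyne can meet the diazo partner in two orientations. Path 1 is `COC(=O)[C:5](C)=[N+:3]=[N-:6].C[C:7]#[C:1]c1ncco1>>COC(=O)[C@@:5]1(C)[N:3]=[N:6][C:1](c2ncco2)=[C:7]1C`. Here C5-C7 forms and N6-C1 forms, which leaves the oxazole ring on the carbon bonded to N6. Path 2 is `COC(=O)[C:5](C)=[N+:3]=[N-:6].C[C:7]#[C:1]c1ncco1>>COC(=O)[C@:5]1(C)[N:3]=[N:6][C:7](C)=[C:1]1c1ncco1`. Here C5-C1 forms and N6-C7 forms, which leaves the oxazole ring on the carbon bonded to C5. On both paths C5-N3 drops to a single bond, and C1-C7 drops from a triple to a double bond.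

What might the structures alone suggest? The forecaster reasoned that the oxazole ring would polarize the triple bond. C7 should then be the electron-poor site for the nucleophilic carbon C5, and C1 should be the better partner for N6. The forecaster argued that the two groups on C5 would run into the oxazole ring on path 2. Those groups should stay clear of that ring on path 1, with the small N6 beside it. The forecaster expected that path 1 would have the lower barrier, and that a definite gap would separate the two paths.

Unless something else is named, barriers are counted from the complex of the two partners and given in electronic energy, in the gas phase, at ωB97M-V/def2-TZVP//B3LYP-D3(BJ)/def2-SVP. The order of the two barriers: the blind forecast that path 1 would have the lower barrier does not hold: the barrier in electronic energy above the complex of the two partners at ωB97M-V/def2-TZVP//B3LYP-D3(BJ)/def2-SVP in the gas phase on path 2, 23.6 kcal/mol, is lower than that on path 1, 25.8 kcal/mol. The blind forecast of 2.5 kcal/mol for the gap by which path 1 would lie below the other, both barriers taken in electronic energy above the complex of the two partners at ωB97M-V/def2-TZVP//B3LYP-D3(BJ)/def2-SVP in the gas phase, came out 4.7 kcal/mol too large.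

Now look at the two saddle points themselves. On path 1 the optimised structure has C5-C7 at 2.29 Å and N6-C1 at 2.24 Å at the transition state of path 1. On path 2 the optimised structure has C5-C1 at 2.30 Å and N6-C7 at 2.14 Å at the transition state of path 2.

Side by side, the barrier in electronic energy above the complex of the two partners at ωB97M-V/def2-TZVP//B3LYP-D3(BJ)/def2-SVP in the gas phase of path 1 lies 2.2 kcal/mol above that of path 2. Path 2 is favoured over path 1, of the paths computed.

How far have the forming bonds come at these saddle points? For that question, note that the bond orders are of Wiberg's kind, in the IAO basis, at B3LYP-D3(BJ)/def2-SVP. The two paths are about the same in the mean share of their change in bond order that the two forming bonds have made and the synchronicity, all at the transition state, and the transition state is early in both paths.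

Next, go on to the far end of each path, where the ring products stand: `COC(=O)[C@@]1(C)N=NC(c2ncco2)=C1C` on path 1 and `COC(=O)[C@]1(C)N=NC(C)=C1c1ncco1` on path 2. For these two products, the reaction energy in electronic energy between the minima at the two ends of the path at ωB97M-V/def2-TZVP//B3LYP-D3(BJ)/def2-SVP in the gas phase on path 1, -43.1 kcal/mol, is higher than that on path 2, -46.6 kcal/mol.

One more pair of barriers comes from the geometry step itself. Path 1 has a barrier of 25.1 kcal/mol in electronic energy above the complex of the two partners at B3LYP-D3(BJ)/def2-SVP in the gas phase on path 1. Path 2 has a barrier of 23.0 kcal/mol in electronic energy above the complex of the two partners at B3LYP-D3(BJ)/def2-SVP in the gas phase on path 2.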